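Notes on one step, for later: `C1[C@]2(Oc3c4c(ccc3C(=O)C2)cccc4)C[N:3](CC)CC1.C[CH2:6][Br:2]>>c12c3ccccc3ccc1C(=O)C[C@]1(O2)CCC[N+:3](CC)([CH2:6]C)C1.[Br-:2]`.

The forecaster's first thought on seeing these structures was that the lone pair on N3 should attack C6 from the back and that bromide should leave. The step is an SN2 attack on an alkyl halide by a tertiary amine.

What the drawing shows: the substrate has a six-membered ring holding its tertiary nitrogen, and that ring shares a spiro carbon with a second six-membered ring that carries the ketone and a ring oxygen. The bromoethane brings C6, a methylene carbon joined to a methyl group and to Br2. Two bonds change: N3-C6 forms and C6-Br2 breaks. In the product N3 bears two ethyl groups and a formal positive charge, and bromide is a separate anion.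

The forecaster reasoned that two neutral molecules would give a strongly polarised pair of ions at the saddle point. It expected that charge separation to be costly with nothing around the partners to stabilise it. The forecaster argued that three alkyl groups should make N3 a fairly good nucleophile, and that bromide should be a good leaving group. It expected the large spiro framework to help carry the charge. The forecaster thought the ketone and the ring oxygen could interact favourably with the developing charges. Dispersion attraction between the partners should also lower the energy. Against all that, the transition state should pay a penalty for the groups around N3 and for the methyl group on C6. The forecaster judged these effects against each other and arrived at one figure for the barrier. For the lengths, it reasoned that building enough charge separation should stretch C6-Br2 well beyond its normal length. The forecaster expected N3-C6 to be fairly short at the transition state, with the groups around it keeping it from being shorter.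

Now the calculation.

A neural network potential named OrbMol v2 gave structures and energies. Counting starts at the separate molecules, with gas-phase electronic energy, unless noted.

The step has a barrier of 25.6 kcal/mol. The blind guess of 22.0 kcal/mol for the barrier was 3.6 kcal/mol too low. The barrier belongs to a single starting conformer.

The geometry around C6 comes with an angle N3-C6-Br2 of 161° at the saddle point. Wiberg bond orders and charges were taken from GFN2-xTB. Bonding at C6 comes to a bond order of 0.52 for C6-Br2 at the transition state and a bond order of 0.36 for N3-C6.

Bond lengths next, breaking bond: the calculation returns C6-Br2 at 1.95 Å at the reactant end, against C6-Br2 measuring 2.53 Å in the transition state. The guess of 2.55 Å for C6-Br2 ended up 0.02 Å too long.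

Then the forming bond: the optimised structures have N3-C6 of length 1.52 Å at the product end of the path, against N3-C6 measuring 1.98 Å in the transition structure. The forecast of 2.05 Å for N3-C6 proved 0.07 Å too long. The potential aims to copy ωB97M-V/def2-TZVPD.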